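Let us start where the forecaster started, with nothing on the board but the two drawings. The forecaster thought of this at once as a methyl migration inside a five-membered ring. We can read the frame for ourselves from `N[C:1]1=[N:8][O:2][C:4](O)([CH3:3])C1`. C4 carries the hydroxyl group, the methyl carbon C3 and the ring oxygen O2. C1 carries the amino group and is drawn with a double bond to the ring nitrogen N8. A ring methylene stands between C1 and C4. In `N[C@@:1]1([CH3:3])C[C-:4](O)[O+:2]=[N:8]1` the methyl carbon sits on C1, C4 is drawn with a formal negative charge and O2 with a formal positive one. So C4-C3 breaks and C3-C1 forms, and the reacting atoms close a ring of four at the saddle point.

Now the forecaster's chain of thought. The forecaster reasoned that the methyl group would have to cross the ring, since its two carbon partners are bridged by the methylene and are no neighbours. It thought that the migrating sigma bond would be poorly aligned with the carbon-nitrogen pi system that it attacks. The forecaster judged that the charge-separated product should stand high above the reactant, and that the amino group would give up its conjugation once C1 becomes tetrahedral. In the forecaster's view the hydroxyl group would stabilise the anionic centre only weakly. The forecaster concluded that the barrier should be at least as large as that climb, and that nothing in the gas phase would relieve the developing separation of charge. On geometry, the forecaster argued that a methyl transfer between two carbons would usually pass through a nearly symmetric bridge. It reasoned that a strongly uphill step would push the saddle point toward the product, so the new bond should be somewhat shorter than the breaking one.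

Now we turn to the calculation, geometry before energy. As to the course of the reaction, the path runs in one stage. For the methyl carbon between its two partners the calculation gives 2.06 Å for C3-C1 and 2.43 Å for C4-C3 at the transition state. For reference, the breaking bond starts from a C4-C3 distance of 1.52 Å at the reactant end of the path, and the new bond ends at a C3-C1 distance of 1.54 Å at the product end of the path.

Next we ask how the electrons are distributed at that point, and one convention comes with it: charges are IAO charges and bond orders are Wiberg bond orders in the IAO basis, at B3LYP-D3(BJ)/def2-SVP. The calculation finds C3-C1 with a bond order of 0.49 at the transition state and C4-C3 with a bond order of 0.25. The two ring bonds beside them also respond, with C4-O2 with a bond order of 1.25 and C1-N8 with a bond order of 1.32. In the drawings C1-N8 goes from double to single and N8-O2 from single to double, while C4-O2 stays single and changes only in its computed order. The migrating carbon goes from a charge of -0.40 e on C3 at the reactant end of the path to a charge of -0.55 e on C3 at the transition state.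

That leaves the heights. A word on bookkeeping: unless something else is named, an energy here is an electronic energy at M06-2X/def2-TZVP on geometries from B3LYP-D3(BJ)/def2-SVP in the gas phase, and a barrier is counted from the minimum at the reactant end of the path. For the distance between the two minima the calculation gives a reaction energy of 55.1 kcal/mol in electronic energy between the minima at the two ends of the path at M06-2X/def2-TZVP//B3LYP-D3(BJ)/def2-SVP in the gas phase. For the saddle point it gives a barrier of 86.8 kcal/mol in electronic energy above the minimum at the reactant end of the path at M06-2X/def2-TZVP//B3LYP-D3(BJ)/def2-SVP in the gas phase.

Then we go through the items one by one. On the height of the saddle point: the blind forecast of 60.0 kcal/mol for the barrier in electronic energy above the minimum at the reactant end of the path at M06-2X/def2-TZVP//B3LYP-D3(BJ)/def2-SVP in the gas phase came out 26.8 kcal/mol too low. On the new bond: the blind forecast of 2.08 Å for C3-C1 at the transition state came out 0.02 Å too long, which counts as a hit. On the breaking bond: the forecast of 2.25 Å for C4-C3 came out 0.18 Å too short. On the position of the saddle point along the path: the blind forecast that the transition state would be late holds: this is a late transition state.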